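Let us begin with what the forecaster can see: the drawn structures, the bonds that change, the level and the medium. What it cannot see is any number from the calculation. So we put on the board only what it has: `C[C:1]1=[N+:9]([O-:5])CCC1.C/[CH:3]=[CH:2]\C(F)(F)F>>C[C@@:1]12CCC[N:9]1[O:5][C@H:2](C(F)(F)F)[C@@H:3]2C`. As drawn, from left to right, this step is a 1,3-dipolar cycloaddition of a nitrone to an alkene. Partner A is `C[C:1]1=[N+:9]([O-:5])CCC1`, which bears C1, O5 and N9, and partner B is `C/[CH:3]=[CH:2]\C(F)(F)F`, which bears C2 and C3.

Let us walk round partner A. Its ring has five atoms: C1, N9 and three methylene carbons. C1 carries a methyl group and is drawn double-bonded to N9. N9 bears a formal positive charge and holds O5, which bears a formal negative charge. In partner B, C3 carries a methyl group and C2 carries the trifluoromethyl group, and these two groups stand cis across the double bond. Each of these two alkene carbons holds one hydrogen.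

Now we follow the arrow. Two bonds form, C1-C3 and O5-C2. C1-N9 drops to a single bond, and C3-C2 drops to a single bond. The new ring has five atoms, namely C1, C3, C2, O5 and N9, and it shares C1-N9 with the old ring. In the product, C1 is bound to its methyl carbon, a ring methylene, N9 and C3, and the drawing carries no formal charges.

What does the forecaster make of this? The forecaster reasoned that the trifluoromethyl group would lower the empty orbital of the alkene and make partner B a reasonable match for partner A. It reasoned that the substituents on both alkene carbons and on C1 would make C1-C3 the harder bond to close. The forecaster judged that these substituents would push the barrier somewhat above that of a simple terminal alkene. The forecaster argued that O5 should be the more nucleophilic end of the dipole and, probably mistakenly, that the trifluoromethyl group should leave C2 electron-poor, whereas such a group usually makes the far carbon, here C3, the electron-poor end. It expected O5-C2 to be the shorter of the two contacts at the saddle point and C1-C3 the longer. The forecaster thought that both contacts should stand away from their final lengths, so it pictured a central transition state.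

Now we turn to the calculation. The path runs in one stage, and its saddle point has a single imaginary frequency of 395i cm-1.

We take the carbon-carbon contact. The optimised structure has a C1-C3 distance of 2.12 Å at the transition state. The forecast of 2.30 Å for C1-C3 was 0.18 Å too long.

Across the ring, at the oxygen end, the saddle point has an O5-C2 distance of 2.02 Å. The forecast of 2.12 Å for O5-C2 was 0.10 Å too long, which counts as a hit.

Beside these two we write a C1-C3 distance of 1.57 Å at the product end of the path and an O5-C2 distance of 1.43 Å. In the motion across the saddle point, C1-C3 makes up 60% of the stretching of the two forming bonds in the imaginary mode, and O5-C2 makes up 40% of the stretching of the two forming bonds in the imaginary mode.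

For the next question we need a definition: by bond order is meant the Wiberg bond order in the IAO basis, by charge the IAO charge, at B3LYP-D3(BJ)/def2-SVP. The two new contacts stand at a C1-C3 bond order of 0.45 at the transition state and an O5-C2 bond order of 0.40. The bonds inherited from the reactants stand at a C1-N9 bond order of 1.25, a C3-C2 bond order of 1.40 and an N9-O5 bond order of 1.22. Measured that way, C1-C3 has covered 48% of the way to its product bond order, and O5-C2 has covered 42% of the way to its product bond order. The two forming bonds have made 45% of their change in bond order on average. The blind forecast that the transition state would be central holds: this is a central transition state.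

That leaves the energies. For these, unless the sentence names something else, read every energy as electronic energy at ωB97M-V/def2-TZVP on geometries from B3LYP-D3(BJ)/def2-SVP in the gas phase and every barrier as measured from the separated molecules. Across the arrow we write a reaction energy of -29.1 kcal/mol between the separate, relaxed molecules of the two sides, in electronic energy at ωB97M-V/def2-TZVP//B3LYP-D3(BJ)/def2-SVP in the gas phase. We add two entries for a surrounding medium. The barrier, counted from the separated molecules, rises by 3.6 kcal/mol on the way from the gas phase into a conductor-like polarizable continuum model of acetonitrile, at B3LYP-D3(BJ)/def2-SVP, in electronic energy. The barrier, counted from the separated molecules, rises by 2.0 kcal/mol on the way from the gas phase into a conductor-like polarizable continuum model of toluene, at B3LYP-D3(BJ)/def2-SVP, in electronic energy.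

Now the climb itself, level by level. With the saddle point and the minima on both sides kept as optimised at B3LYP-D3(BJ)/def2-SVP, the barrier in electronic energy above the separated molecules in the gas phase comes to 8.5 kcal/mol at B3LYP-D3(BJ)/def2-SVP, 16.3 kcal/mol at B3LYP-D3(BJ)/def2-TZVP, 9.5 kcal/mol at M06-2X/6-31G(d), 7.5 kcal/mol at PBE0-D3(BJ)/def2-SVP and 14.9 kcal/mol at ωB97M-V/def2-TZVP. The blind forecast of 17.0 kcal/mol for the barrier in electronic energy above the separated molecules at ωB97M-V/def2-TZVP//B3LYP-D3(BJ)/def2-SVP in the gas phase was 2.1 kcal/mol too high.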